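At the reactant end of the path the molecule is an open chain, and the discussion of this case can begin by reading that chain atom by atom. The step as drawn, with the reacting atoms labelled, is `O=[C:2]=[C:9](Cl)/[CH:1]=[CH:6]\[CH:8]=[CH2:4]>>O=[C:2]1[CH2:4][CH:8]=[CH:6][CH:1]=[C:9]1Cl`. As drawn, from left to right, this step is a six-electron ring closure of a dienylketene to a cyclohexa-2,4-dienone.

In the reactant, C2 is the central carbon of the ketene unit, double-bonded to the oxygen and to C9. C9 carries the chlorine and is joined to C1. C1 and C6 share a double bond, a single bond links C6 to C8, and C8 and C4 share a second double bond, with C4 as the methylene end of the chain. The product is a six-membered ring of C2, C4, C8, C6, C1 and C9, with the chlorine still on C9 and the oxygen still on C2.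

The ring closes through C2-C4, the one new bond of the step. The remaining changes can be read off the drawings: C9-C1 rises to a double bond and C6-C8 rises to a double bond, while C2-C9, C1-C6 and C8-C4 each drop to a single bond.

What stays open is how the energy runs along this path, where on it the transition state stands, and how the path is built. Barriers are counted from the minimum at the reactant end of the path; unless something else is named they are given in electronic energy, in the gas phase, at B3LYP-D3(BJ)/def2-SVP. By bond order is meant the Wiberg bond order in the IAO basis.

The pair to look at is C2 and C4, and in the calculation at 3% of the stretch of the path in which the bonds change the electronic energy at B3LYP-D3(BJ)/def2-SVP in the gas phase is 1.7 kcal/mol above the minimum at the reactant end of the path, with C2-C4 at 2.62 Å (bond order 0.08).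

Where does the transition state lie? The transition state lies at 32% of the stretch of the path in which the bonds change. Judged by how far the bond changes have come, the transition state is early.

How high does the path climb there? The calculation finds a barrier in electronic energy above the minimum at the reactant end of the path at B3LYP-D3(BJ)/def2-SVP in the gas phase that comes to 3.5 kcal/mol. Right beside it stands a barrier in electronic energy above the minimum at the reactant end of the path at ωB97M-V/def2-TZVP//B3LYP-D3(BJ)/def2-SVP in the gas phase that comes to 6.3 kcal/mol.

How many stages does the path have? The path has a single stage.

Where on the path does the new bond between C2 and C4 reach the midpoint of its change? C2-C4 is half changed at 54% of the stretch of the path in which the bonds change.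

C2-C4 is then the bond to look at again, and here at 95% of the stretch of the path in which the bonds change the electronic energy at B3LYP-D3(BJ)/def2-SVP in the gas phase is 25.9 kcal/mol below the minimum at the reactant end of the path, with C2-C4 at 1.65 Å (bond order 0.90). The point at 95% of that stretch is not the path's end: its energy stands 10.9 kcal/mol above the minimum at the product end of the path. For the step as a whole the calculation gives a reaction energy in electronic energy between the minima at the two ends of the path at B3LYP-D3(BJ)/def2-SVP in the gas phase that comes to -36.8 kcal/mol.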